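How far along its path does the saddle point of this step lie, and does the step go with the others of its class?

Let us start at the reactant end of the path, where every bond is still as drawn and the two molecules are separate. The whole step, with labels on the reacting atoms, is `CCC/[CH:9]=[S+:3]/[O-:8].FC(F)(F)[C:5]#[CH:2]>>CCC[C@@H:9]1[S:3][O:8][C:5](C(F)(F)F)=[CH:2]1`. The step drawn here, read from left to right, is a 1,3-dipolar cycloaddition of a sulfine (a thiocarbonyl oxide) to an alkyne.

Take the two molecules one at a time. The sulfine is `CCC/[CH:9]=[S+:3]/[O-:8]`. Its reacting chain runs from C9 through S3 to O8. C9 is double-bonded to S3 and carries one hydrogen and a straight propyl group. S3 is drawn with a formal positive charge and is joined to O8, which is drawn with a formal negative charge. The alkyne is `FC(F)(F)[C:5]#[CH:2]`. Its two reacting atoms are C2 and C5, joined by a triple bond. C2 carries one hydrogen, and C5 carries the trifluoromethyl group.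

Now go to the other end of the path, the product `CCC[C@@H:9]1[S:3][O:8][C:5](C(F)(F)F)=[CH:2]1`. Walk along its ring: C9 to S3, S3 to O8, O8 to C5, C5 to C2, and C2 back to C9. That makes a ring of five atoms, and the formal charges of the sulfine are gone from the drawing. Two new bonds close this ring. C9-C2 forms between the carbon bearing the propyl group and the alkyne carbon bearing hydrogen. O8-C5 forms between the oxygen and the alkyne carbon bearing the trifluoromethyl group.

Bonds already present change in the same step. C9-S3 drops to a single bond, and C2-C5 drops to a double bond. The link between S3 and O8 is drawn single at both ends of the path.

Every atom of both molecules ends up in the product. The propyl group stays on C9, which is now a stereocentre bonded to hydrogen, S3 and C2. The trifluoromethyl group stays on C5, which is now bonded to O8 and double-bonded to C2, and C2 keeps its hydrogen.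

Between the two ends lies the saddle point, where the reacting atoms C9, S3, O8, C5 and C2 form a ring of five atoms.

At B3LYP-D3(BJ)/def2-SVP in the gas phase: electronic energies, counted from the complex of the two partners; a bond's progress is the share made of its change in Wiberg bond order between the path's two ends.

This step's barrier is 13.4 kcal/mol and its reaction energy -64.3 kcal/mol.

The saddle point in numbers: C9-C2 2.24 Å (bond order 0.34) and O8-C5 2.13 Å (bond order 0.29).

There the two forming bonds have come 29% of their way on the mean; in its class, 405 steps computed alike, the median is 30% and eight of ten lie between 28% and 31%: this step lies at the lower edge of that span.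

Up to a reaction energy of -57.5 kcal/mol, their median, these steps make up the more downhill half, with saddle points at a median of 29%; the other half at 30%: in this class the two halves do not part clearly; this step is of the more downhill half.

Beside two other classes computed alike, from the most downhill on, each with its median reaction energy and the median of how far the bonds have come at its saddle points: this step's own class, 405 steps: -57.5 kcal/mol, 30%; 174 steps of the kind a 6 pi electrocyclic ring closure: -22.7 kcal/mol, 40%; 143 steps of the kind a [2+2] cycloreversion of a beta-lactone to a ketene and a carbonyl compound: +25.4 kcal/mol, 62%. The def2-SVP basis is too small for the bonds of oxidised sulfur. On the same geometries the more reliable ωB97M-V/def2-TZVP gives this step a barrier of 20.9 kcal/mol and a reaction energy of -53.8 kcal/mol. At ωB97M-V/def2-TZVP the median reaction energy for this step's class would be about -50 kcal/mol in place of -57.5 kcal/mol.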